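Look at the step in front of you: `COC[C:5]#[N+:1][N-:4]/[C:8](OC)=[N:2]/C>>COC[c:5]1[n:2](C)[c:8](OC)[n:4][n:1]1`. As drawn, from left to right, this step is a ring closure of an N-imidoyl nitrile imine to a 4H-1,2,4-triazole.

Which bonds have to be made and broken? C5-N2 forms, and none is broken outright. Write the product with localised double bonds and you can read off the changes of order. C5-N1, a triple bond in the reactant, is a double bond in the product. N4-C8 rises to a double bond. C8-N2 drops to a single bond.

What are you looking at on the left? An open chain that runs through C5, N1, N4, C8 and N2, with a positive formal charge on N1 and a negative formal charge on N4. What sits on these atoms? C5 carries a methoxymethyl group, C8 a methoxy group and N2 a methyl group. And on the right? You have a five-membered ring with no formal charges.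

Every barrier here is an electronic energy at B3LYP-D3(BJ)/def2-SVP; barriers are heights above the reactant at its lowest located minimum; the structures are the gas-phase ones throughout, and a solvent model is laid on them in single-point calculations. From the gas phase to a conductor-like polarizable continuum model of toluene this step's barrier goes from 6.3 kcal/mol to 6.4 kcal/mol, a shift of +0.1 kcal/mol with the change of medium. Taking the 44 counted steps of the class together, the shift of the barrier has +0.5 kcal/mol as its median and +0.2 kcal/mol to +0.8 kcal/mol as the span of eight in ten; this step is one of the counted; it lies below that span. For a further step that belongs to this class, its barrier in the gas phase plus 0.5 kcal/mol stands for the one in the conductor-like model of toluene; the margin on that is 0.3 kcal/mol, the farthest that the span runs from its median; the margin tells how well the one medium's barrier can stand in for the other's, nothing on the continuum model's accuracy; the margin of this class is larger than half of its median shift (0.3 kcal/mol against 0.5 kcal/mol): in eight of ten counted steps the barrier shifts the same way, by +0.2 kcal/mol at one end and +0.8 kcal/mol at the other. Taking this step as the case, 6.3 kcal/mol plus 0.5 kcal/mol is 6.8 kcal/mol; the calculation in the conductor-like model of toluene gives 6.4 kcal/mol; the gap, 0.4 kcal/mol, lies outside the margin; had nothing been added, only 0.1 kcal/mol would lie between the two: this step is served better without the rule.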